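We start at the bond that carries the motion, a single bond joining one aromatic ring to another. On the board we draw `c1c(ccc(c1)NC(CSc1n[n:9][c:2]([n:8]1[CH2:3]C)-[c:5]1[cH:4]ccc[c:1]1[Br:6])=O)C(OCC)=O`, case A, where C5-C2 ties a bromophenyl ring to a triazole ring, and `Oc1c[c:13](O)[c:14](-[c:12]2[c:15]([CH2:18]c3cc([C@H]4Cc5ccc(OC)cc5OC4)c(O)cc3O)c3c(cc(cc3)OC)[o:10]2)[cH:16]c1`, case B, where C12-C14 ties a dihydroxyphenyl ring to a benzofuran.

The step, each time, is a turn around the bond that joins two aromatic rings, through the plane. We want a single source for every point along that passage. OrbMol v2 (a neural network potential) produced the energies and coordinates. Now we read the atoms flanking each bond.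

Next to the axis of case A, C4 bears a hydrogen, C1 bears a bromine, N9 is bare and N8 bears a methylene carbon. Next to the axis of case B, O10 is bare, C15 bears a methylene carbon, C16 bears a hydrogen and C13 bears a hydroxy group. Here is what the drawings share: the heteroaromatic side carries a bare ring atom and a ring atom bearing a methylene carbon, and the benzene side carries a hydrogen-bearing carbon and a substituted carbon. The difference lies in the atoms themselves: case A has a bromine where case B has a hydroxy group, and a ring nitrogen where case B has a ring oxygen. As the rings pass, each flanking atom on one ring meets a flanking atom on the other, and we follow those pairs.

We take case A first, noting that H3 sits on the ethyl group at N8. The angle between the two ring planes of case A goes from about 70° at the start to 1° at the saddle and to about 85° at the end. At the saddle point C1 of case A faces N9 and C4 faces N8. The dihedral angle C1-C5-C2-N8 of case A measures 178° at the transition state. At the saddle point, where C1 of case A meets N9, Br6···N9 is down to 2.95 Å. Where C4 of case A passes N8, the nearest approach is H4···H3 at 1.83 Å. C5-C2 of case A moves from 1.47 Å through 1.48 Å in the transition structure to 1.48 Å. The angle C4-C5-C2 of case A moves from 119° through 121° at the saddle to 120°.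

Numbers mean gas-phase electronic energy, counted from the starting minimum. On the board we write a barrier of 10.9 kcal/mol for case A. A single starting conformer stands behind each barrier. The end minus the start of case A comes to 0.2 kcal/mol, and the two count as level. The potential approximates ωB97M-V/def2-TZVPD.

Now we turn to the benzofuran, where C18 links C15 to a further aromatic ring. The angle between the two ring planes of case B goes from about 40° at the start to 10° in the transition structure and to about 45° at the end. In the flat form of case B C15 lines up with C16, and O10 with C13. At the transition state, where C15 of case B meets C16, H18···H16 is down to 1.90 Å. A turn about C18-C15 of case B comes with the motion. We place a saddle point 4.0 kcal/mol above the start for case B. The step of case B ends 1.0 kcal/mol above its start. Each molecule has one located saddle point here, and more may exist. We set the two passages side by side. From case B to case A the barrier goes up by 6.9 kcal/mol. We step back and take in each whole drawing. These molecules differ in more than the groups beside the axis.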